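The bonds at stake in `c1ccc([C@@H:5]2[N:4]=[CH:1][CH2:6]2)nc1>>c1ccc(/[CH:5]=[N:4]\[CH:1]=[CH2:6])nc1` are C6-C5, C6-C1, N4-C5 and C1-N4. C6-C5 breaks, and that opens the four-membered ring. C6-C1 rises to a double bond. N4-C5 rises to a double bond as well, and C1-N4 drops to a single bond. As drawn, from left to right, this step is a four-electron ring opening of a 1-azetine.

Now for the people on those atoms. C5 carries a hydrogen and the pyridine ring, joined through the ring carbon next to the pyridine nitrogen. C6 is a plain methylene, and C1 bears one hydrogen. C5 is a stereocentre as drawn, and in the open chain it is a doubly bonded carbon, so that stereocentre is gone. The pyridine ring itself comes through the drawing unchanged.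

Three things are open for me at this stage. How long has the breaking bond become at the transition state? Are the other three bonds moving along with it? Does either end of the breaking bond pick up charge?

Take the length. The optimised structures have a C6-C5 distance of 1.56 Å at the reactant end of the path, and then a C6-C5 distance of 2.15 Å at the transition state.

By bond order is meant the Wiberg bond order in the IAO basis, by charge the IAO charge, at B3LYP-D3(BJ)/def2-SVP. The breaking bond has a bond order of 0.53 for C6-C5 at the transition state, and C6-C5 stands at 47% of its change in bond order. At the same point on the path, the remaining three bonds show a bond order of 1.32 for C6-C1, a bond order of 1.31 for N4-C5 and a bond order of 1.61 for C1-N4. Along the path the bonds change in one stage, and the transition state is central.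

What about the two carbons that are parting company? The methylene carbon carries -0.28 e on C6 at the reactant end of the path and -0.33 e on C6 at the transition state. The carbon bearing the pyridine ring carries 0.01 e on C5 at the reactant end of the path and 0.05 e on C5 at the transition state.

That leaves the two questions anyone planning to use this ring asks: how high is the climb, and where does the step end? The level is B3LYP-D3(BJ)/def2-TZVP//B3LYP-D3(BJ)/def2-SVP in the gas phase and the energies are given in electronic energy, unless something else is named; a barrier is counted from the minimum at the reactant end of the path. To open the ring, the molecule has to clear a 32.8 kcal/mol barrier in electronic energy above the minimum at the reactant end of the path at B3LYP-D3(BJ)/def2-TZVP//B3LYP-D3(BJ)/def2-SVP in the gas phase. The open chain comes out with a reaction energy in electronic energy between the minima at the two ends of the path at B3LYP-D3(BJ)/def2-TZVP//B3LYP-D3(BJ)/def2-SVP in the gas phase that comes to -7.4 kcal/mol. On the same geometries the more reliable ωB97M-V/def2-TZVP gives this step a barrier of 38.7 kcal/mol and a reaction energy of 0.0 kcal/mol.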